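The 3-fluorophenyl member: `O=[S:2]1(=O)[CH2:6][CH:5]=[CH:4][C@@H:9]1c1cccc(F)c1>>O=[S:2]=O.Fc1cccc(/[CH:9]=[CH:4]\[CH:5]=[CH2:6])c1`. The benzyl member: `O=[S:2]1(=O)[CH2:6][CH:5]=[CH:4][C@@H:9]1Cc1ccccc1>>O=[S:2]=O.c1ccc(C/[CH:9]=[CH:4]\[CH:5]=[CH2:6])cc1`. Each of the two reactions drawn here, read from left to right, is a cheletropic loss of sulfur dioxide from a 3-sulfolene to a diene.

Both the 3-fluorophenyl member and the benzyl member start from a five-membered ring of one sulfur atom and four carbon atoms, with two oxygen atoms doubly bonded to the sulfur. Around the ring the atoms run S2, C6, C5, C4, C9 and back to S2. C6 is a methylene carbon, C5 and C4 share the ring's double bond, and C9 is a stereocentre that bears one hydrogen and one further group. Two bonds break, C6-S2 and C9-S2, and none forms as drawn. C6-C5 rises to a double bond, C4-C9 rises to a double bond, and C5-C4 drops to a single bond. The one group that differs stands directly on C9, an atom that loses its bond to S2. In the 3-fluorophenyl member, C9 carries a benzene ring directly, with fluorine meta to the point of attachment. In the benzyl member, C9 carries a methylene carbon that links it to an unsubstituted phenyl ring. C6, the other carbon bonded to S2, bears hydrogens alone in each reactant. Each reaction releases sulfur dioxide, `O=S=O`. The organic product is an open chain of C6, C5, C4 and C9 with the varied group on C9: `C=C/C=C\c1cccc(F)c1` in the 3-fluorophenyl member and `C=C/C=C\Cc1ccccc1` in the benzyl member.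

For either member a barrier is the height above the reactant at its lowest located minimum; electronic energy and the gas phase apply to every barrier here; the geometries come from B3LYP-D3(BJ)/def2-SVP for both levels; a gap is called only where it is larger than 1.0 kcal/mol. At M06-2X/def2-TZVP one finds a barrier of 31.9 kcal/mol for the 3-fluorophenyl member and of 36.0 kcal/mol for the benzyl member: the 3-fluorophenyl member has the lower barrier, by 4.1 kcal/mol. At ωB97M-V/def2-TZVP the calculation gives 34.7 kcal/mol for the 3-fluorophenyl member and 38.2 kcal/mol for the benzyl member; the gap is 3.5 kcal/mol, and the lower barrier is the 3-fluorophenyl member's. The change from M06-2X/def2-TZVP to ωB97M-V/def2-TZVP moves the 3-fluorophenyl member's barrier by +2.8 kcal/mol and the benzyl member's by +2.2 kcal/mol; taken as the benzyl member's barrier less the 3-fluorophenyl member's, the gap is +4.1 kcal/mol at M06-2X/def2-TZVP and +3.5 kcal/mol at ωB97M-V/def2-TZVP, a move of 0.6 kcal/mol. Among 397 counted pairs that 293 reactions of the class form, barriers move by 2.1 kcal/mol in the median, gaps by 0.2 kcal/mol, each taken without its sign; in eight of ten pairs the gap moves by 0.4 kcal/mol at most; counted over the 240 pairs whose gap is called at M06-2X/def2-TZVP: the same order at ωB97M-V/def2-TZVP in 227, the other order in none, too close to call in 13; this pair is one of those counted. If a further pair of this class is in question, the estimate of the gap at ωB97M-V/def2-TZVP is the gap at M06-2X/def2-TZVP, to within 0.4 kcal/mol in eight cases of ten; against a gap's 0.2 kcal/mol, a barrier's own median move is 2.1 kcal/mol: twice as much or more; the 0.4 kcal/mol comes from the spread of the gaps' moves and says nothing of the error of either level. With 0.6 kcal/mol, the move of this pair's gap lies beyond the allowance of 0.4 kcal/mol; the order of the two holds, with the 3-fluorophenyl member the lower at M06-2X/def2-TZVP as at ωB97M-V/def2-TZVP.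

How often such an estimate holds was counted on some computed cases of the class; for further cases it may hold less often.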